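In `C[C:4]#[N+:9][C-:1](C1OCCO1)[CH:7]=[CH2:8]>>C[C:4]1=[N:9][C:1](C2OCCO2)=[CH:7][CH2:8]1` one bond has to be made, C4-C8, and none has to be broken; in the same step C4-N9 drops to a double bond, C7-C8 drops to a single bond and C1-C7 rises to a double bond. The reactant is an open chain with two formal charges on neighbouring atoms: positive on N9, negative on C1. C4 is a nitrile carbon that bears a methyl group and is triply bonded to N9. N9 is singly bonded to C1, which carries a vinyl group, with C7 as its inner carbon and C8 as its terminal methylene carbon. C1 also bears a cyclic acetal group. The ring of that group has five atoms, three carbon and two oxygen, and it is attached through the carbon that stands between the two oxygen atoms. The new ring of the product also has five atoms, one of them nitrogen. In the neutral product, C4 is bonded to its methyl group, N9 and C8, and C8 is a ring methylene carbon with C4 and C7 as neighbours.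

Of this reaction's class 42 reactions are computed by us and summarised on a card (the numbers of one class's reactions, counted together); each is, as drawn, a 1,5-electrocyclisation of a C-vinyl nitrile ylide; without exception they start from a C-vinyl nitrile ylide with methyl on the nitrile carbon and a second group on the carbanion carbon. The setting: electronic energy, ωB97M-V/def2-TZVP//B3LYP-D3(BJ)/def2-SVP, the gas phase; a barrier is measured from the minimum at the reactant end of the path. The card's median barrier is 8.9 kcal/mol, and eight of ten of its barriers lie between 7.8 kcal/mol and 9.3 kcal/mol. Estimating each member by the median of all the others gives a mean absolute error of 0.4 kcal/mol, and 98% of the members come out within two kcal/mol. Estimated from the other members alone, this reaction's barrier is 8.9 kcal/mol. This reaction's calculated barrier is 9.7 kcal/mol. That lies over the upper end of the span of the card's middle eight tenths. At 0.8 kcal/mol too low, the estimate's miss is larger than the card's mean error of 0.4 kcal/mol. At the saddle point, in eight of ten of the card's reactions C4-C8 measures between 2.41 Å and 2.47 Å; the card's estimate is 2.43 Å, the calculated length 2.45 Å.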